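The groups on the reacting carbons can be read straight off the drawing: `c1coc([C:3](CCC/[CH:1]=[CH:2]/[CH:8]=[CH2:5])=[CH2:7])c1>>c1coc([C@@:3]23CCC[C@@H:1]2[CH:2]=[CH:8][CH2:5][CH2:7]3)c1`. As drawn, from left to right, this step is an intramolecular Diels-Alder reaction.

The reactant, `[CH2:5]=[CH:8]/[CH:2]=[CH:1]/CCC[C:3](=[CH2:7])c1ccco1`, is an open chain with a furan ring at one end. C3 carries that ring, bonded through the ring carbon next to the oxygen, and it is joined by a double bond to C7, a terminal methylene. A tether of three methylene groups links C3 to C1. C1 bears one hydrogen and is one end of a diene made of C1, C2, C8 and C5, with the C2-C1 double bond drawn trans and C5 as a terminal methylene.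

The product, `[CH:8]1=[CH:2][C@H:1]2CCC[C@@:3]2(c2ccco2)[CH2:7][CH2:5]1`, has two carbon rings sharing one bond. The six-membered ring runs through C1, C2, C8, C5, C7 and C3, and the five-membered ring consists of C1, C3 and the three tether carbons. Two bonds form, C5-C7 and C1-C3. C7-C3 drops to a single bond, as do C2-C1 and C5-C8, and C8-C2 rises to a double bond. On the product side, C3 is bonded to four carbons, one of them in the furan ring, while C1 bears one hydrogen and C5 and C7 are both methylene groups.

Electronic energies in the gas phase are used throughout; by reaction energy is meant the difference between the reactant and the product, each at its lowest located minimum; one set of geometries, optimised at B3LYP-D3(BJ)/def2-SVP, serves both levels. From B3LYP/def2-SVP to B3LYP-D3(BJ)/def2-SVP this step's reaction energy goes from -26.2 kcal/mol to -29.7 kcal/mol, a shift of -3.5 kcal/mol. In this class, with 360 steps counted, the median shift is -5.7 kcal/mol, with eight of ten between -7.7 kcal/mol and -2.5 kcal/mol; this step is among those counted and lies inside that span. As to a further step of the class, its reaction energy at B3LYP/def2-SVP less 5.7 kcal/mol stands for the one at B3LYP-D3(BJ)/def2-SVP, usually to within 3.2 kcal/mol, that span's farthest reach from its median; such a margin covers the move from one level to the other and says nothing of the error left at the second. For this step the rule yields -26.2 kcal/mol less 5.7 kcal/mol, that is -31.9 kcal/mol; the calculation at B3LYP-D3(BJ)/def2-SVP has -29.7 kcal/mol; the two values lie 2.2 kcal/mol apart, inside the margin.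

How often such an estimate holds was counted on some computed cases of the class; for further cases it may hold less often.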